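`[cH:6]1[cH:2][n:7][n:4][cH:11][n:3]1.COC(=O)O[CH:5]=[CH2:10]>>COC(=O)O[C@H:5]1[C@@H:11]2[N:4]=[N:7][C@@H:2]([CH:6]=[N:3]2)[CH2:10]1`

`[cH:6]1[cH:2][n:7][n:4][cH:11][n:3]1.[CH2:10]=[CH2:5]>>[CH:6]1=[N:3][C@@H:11]2[N:4]=[N:7][C@H:2]1[CH2:10][CH2:5]2`

The pair shown is made of two reactions of a single class: each time, from left to right as drawn, a Diels-Alder reaction of an azine with an alkene or allene.

The single change between the two structures stands on C5: the methoxycarbonyloxy member carries a methoxycarbonyloxy group there, bound through an oxygen, and the hydrogen member carries a hydrogen in that place. On the left-hand side of each reaction stand two molecules. One is the azine, alike in both members, a six-membered ring running C2, C6, N3, C11, N4, N7 with three nitrogens. The other is the alkene with its C10-C5 double bond. On the right-hand side stands one molecule. It has two new bonds, C2-C10 and C11-C5. C2 and C11 are bridgeheads in it, joined by three bridges of two atoms each: N7-N4, C6-N3 and C10-C5. N7-N4 and C6-N3 rise to double bonds. C10-C5 drops to a single bond, and so do C2-N7, N4-C11, C6-C2 and C11-N3. On both sides the group sits directly on an atom whose bonds change: at the left on a carbon of the double bond, at the right on a carbon bonded to C11 and C10.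

A difference of 1.0 kcal/mol or less is too close to call; above that, the lower reaction energy is the more negative or less positive one; what is compared throughout is the reaction energy at B3LYP-D3(BJ)/def2-SVP in the gas phase; reactants and products keep the structures optimised at B3LYP-D3(BJ)/def2-SVP, where their harmonic frequencies are computed as well; both reaction energies are defined alike: the difference between the separate, relaxed molecules of the two sides, with the left-hand side subtracted; free energy is meant at 298.15 K, with each molecule as an ideal gas at 1 atm; a product that is one molecule has less free motion than the two reactants had, and only the free energy counts that loss of entropy.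

For the reaction energy in electronic energy the calculation returns -14.8 kcal/mol for the methoxycarbonyloxy member and -18.0 kcal/mol for the hydrogen member: the hydrogen member is lower in reaction energy by 3.2 kcal/mol.

The reaction energies in free energy are 3.3 kcal/mol (the methoxycarbonyloxy member) and -1.0 kcal/mol (the hydrogen member), so that the hydrogen member lies 4.3 kcal/mol lower.

On paper, the hydrogen member's reaction forwards and the methoxycarbonyloxy member's backwards add up to an exchange, whose energy is the hydrogen member's reaction energy less the methoxycarbonyloxy member's.

The methoxycarbonyloxy member's reaction energy shifts by +18.1 kcal/mol between electronic energy and free energy; the hydrogen member's shifts by +17.0 kcal/mol; the difference reads -3.2 kcal/mol in electronic energy and -4.3 kcal/mol in free energy and so changes by 1.1 kcal/mol.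

Within the class (319 counted pairs from 277 reactions), the median sizes are 18.9 kcal/mol for the shift of a reaction energy and 0.6 kcal/mol for the change of a difference; in eight pairs out of ten the change stays at 1.1 kcal/mol or less; a lower member is named in electronic energy in 233 pairs; in free energy that member stays lower in 213, gives way in none, and the call is too close in 20; this pair was itself counted for the class.

If a further pair from the class is to be judged, the difference in free energy can be put equal to the one in electronic energy, a rule that is off by 1.1 kcal/mol or less eight times out of ten; the lower member stays the lower in 213 of 233 pairs that can be ranked; single reaction energies are shifted at least twice as much, 18.9 kcal/mol against 0.6 kcal/mol in the median; the 1.1 kcal/mol reflects how the differences scatter, not how accurate the harmonic treatment is.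

For this pair the rule is off by 1.1 kcal/mol, a miss within the 1.1 kcal/mol that covers eight pairs in ten; in electronic energy as in free energy, the lower reaction energy belongs to the hydrogen member.

How often such an estimate holds was counted on some computed cases of the class; for further cases it may hold less often.

B3LYP-D3(BJ)/def2-SVP puts the electronic reaction energies too high: on the same geometries ωB97M-V/def2-TZVP gives -18.7 kcal/mol for the methoxycarbonyloxy member and -21.1 kcal/mol for the hydrogen member. In free energy that makes -0.6 kcal/mol for the methoxycarbonyloxy member, too near zero to call uphill or downhill.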